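The first thought on seeing `F[C:9]([CH:4]=[CH2:6])=[CH2:2].Fc1c(F)c(F)c(C[CH:1]=[O:3])c(F)c1F>>Fc1c(F)c(F)c(C[C@H:1]2[CH2:6][CH:4]=[C:9](F)[CH2:2][O:3]2)c(F)c1F` is plain: an open chain and an aldehyde end up as one ring. As drawn, from left to right, this step is a hetero-Diels-Alder reaction of a diene with a heterodienophile. Partner A is `[CH2:6]=[CH:4][C:9](=[CH2:2])F`, which bears C2, C4, C6 and C9, and partner B is `[O:3]=[CH:1]Cc1c(F)c(F)c(F)c(F)c1F`, which bears C1 and O3. The ring of the product holds six atoms: C1, C6, C4, C9, C2 and O3. Two bonds form, C6-C1 and C2-O3. C1-O3 drops to a single bond, C4-C9 rises to a double bond, and C6-C4 and C9-C2 drop to single bonds. The fluorine stays on C9, and the pentafluorobenzyl group stays on C1.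

The forecaster reasoned that the carbonyl of partner B would be a weak partner for this diene without a catalyst. It thought the pentafluorophenyl ring would make the carbonyl poorer in electrons and trim the barrier somewhat. The fluorine on C9 was thought to disturb the diene only mildly. The forecaster took C6 for the nucleophilic diene end (probably a mistake, as π donation from the fluorine favours C2) and expected C6 to attack the electrophilic carbon C1 and make C6-C1 the more developed bond. C2-O3 should stay the longer contact at the saddle point, since oxygen would be the less nucleophilic attacker. The forecaster judged that the transition state would still be central overall.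

A synthetic chemist wants the height of the climb next. First the ground rules: here the level is B3LYP-D3(BJ)/def2-TZVP//B3LYP-D3(BJ)/def2-SVP in the gas phase, energies are told in electronic energy and a barrier is measured from the separated molecules, save where something else is named. The path computed for this step runs through the exo saddle point, though the endo one is lower in energy. For the climb itself, the barrier in electronic energy above the separated molecules in the gas phase, always with the saddle point and the minima on both sides as optimised at B3LYP-D3(BJ)/def2-SVP, comes to 24.4 kcal/mol at B3LYP-D3(BJ)/def2-SVP, 29.1 kcal/mol at M06-2X/6-311+G(d,p), 26.7 kcal/mol at M06-2X/6-31G(d), 22.9 kcal/mol at PBE0-D3(BJ)/def2-SVP and 27.5 kcal/mol at B3LYP-D3(BJ)/def2-TZVP. The blind forecast of 27.0 kcal/mol for the barrier in electronic energy above the separated molecules at B3LYP-D3(BJ)/def2-TZVP//B3LYP-D3(BJ)/def2-SVP in the gas phase came out 0.5 kcal/mol too low, which counts as a hit.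

Next comes the medium. Going from the gas phase to the SMD (solvation model based on density) continuum model of acetonitrile at B3LYP-D3(BJ)/def2-SVP, in electronic energy, moves the barrier, counted from the separated molecules, by 0.3 kcal/mol: the two values count as about the same. Going from the gas phase to the SMD (solvation model based on density) continuum model of toluene at B3LYP-D3(BJ)/def2-SVP, in electronic energy, moves the barrier, counted from the separated molecules, by 0.3 kcal/mol: the two values count as about the same. Over the whole step there is a reaction energy of -19.5 kcal/mol at B3LYP-D3(BJ)/def2-TZVP//B3LYP-D3(BJ)/def2-SVP in the gas phase, in electronic energy, between the separate, relaxed molecules of the two sides.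

What is paid for at the saddle point? Each partner has to be bent into its saddle-point shape. The electronic distortion energy of partner B at B3LYP-D3(BJ)/def2-SVP in the gas phase, 16.0 kcal/mol, is smaller than that of partner A, 26.4 kcal/mol. Against those two costs stands an electronic interaction energy of -18.0 kcal/mol between the two distorted partners at the transition state at B3LYP-D3(BJ)/def2-SVP in the gas phase. For the orbitals, the gap from the HOMO of partner B to the LUMO of partner A at B3LYP-D3(BJ)/def2-SVP, 6.0 eV, is larger than the gap from the HOMO of partner A to the LUMO of partner B at B3LYP-D3(BJ)/def2-SVP, 5.4 eV.

Now the two new bonds at the saddle point. The optimised structure has C6-C1 at 2.08 Å at the transition state. The forecast of 2.05 Å for C6-C1 came out 0.03 Å too short, which counts as a hit. On the oxygen side it has C2-O3 at 2.03 Å. The forecast of 2.40 Å for C2-O3 came out 0.37 Å too long.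

How far has the step come there? One definition is needed: by bond order is meant the Wiberg bond order in the IAO basis, by charge the IAO charge, at B3LYP-D3(BJ)/def2-SVP. The bond order of C6-C1 at the transition state, 0.45, is larger than that of C2-O3, 0.36. In the chain the calculation has a bond order of 1.38 for C4-C9 at the transition state, a bond order of 1.43 for C6-C4 and a bond order of 1.42 for C9-C2. The carbonyl shows a bond order of 1.46 for C1-O3. Charge has moved as well: partner A has given up 0.21 e of charge at the transition state, and partner B has taken up 0.21 e of charge at the transition state. C6-C1 stands at 46% of its change in bond order at the transition state, and C2-O3 stands at 37% of its change in bond order. On average the two forming bonds stand at 41% of their change in bond order, with a synchronicity of 0.89 at the transition state. Along the path the bonds change in one stage. The blind forecast that the transition state would be central holds: the saddle point is central. With the geometries unchanged, a better level, ωB97M-V/def2-TZVP, gives this step a barrier of 30.3 kcal/mol and a reaction energy of -27.0 kcal/mol.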